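The cyanomethyl member: `C[C@@H:5]1[CH2:4][C:6](CC#N)=[N:3]1>>C/[CH:5]=[N:3]\[C:6](CC#N)=[CH2:4]`. The cyclobutyl member: `C[C@H:5]1[CH2:4][C:6](C2CCC2)=[N:3]1>>C/[CH:5]=[N:3]\[C:6](C1CCC1)=[CH2:4]`.

The pair shown is made of two reactions of a single class: from left to right as drawn, a four-electron ring opening of a 1-azetine each time.

The group on C6 is the one change between the two structures: a cyanomethyl group in the cyanomethyl member, a cyclobutyl group in the cyclobutyl member. Left-hand side, both members: a four-membered ring of C4, C5, C6 and N3, with a double bond between C6 and N3 and a methyl group on C5. Right-hand side, both members: an open chain with N3 between C5 and C6, and C4 as a methylene end on C6. C4-C5 breaks. N3-C5 rises to a double bond, C4-C6 rises to a double bond, and C6-N3 drops to a single bond. On both sides the changed group stands directly on C6, an atom whose bonds change. In the cyanomethyl member a methylene carbon joins C6 to the cyano group; in the cyclobutyl member one ring carbon is bonded to C6.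

Only the level changes; the reaction energies stay electronic and in the gas phase; lower means further towards the negative; at 1.0 kcal/mol or less apart, two reaction energies are too close to call; the four numbers rest on the structures optimised at B3LYP-D3(BJ)/def2-SVP; both reaction energies are defined alike: the difference between the reactant and the product, each at its lowest located minimum, with the left-hand side subtracted.

The reaction energies at B3LYP/def2-SVP are -4.2 kcal/mol (the cyanomethyl member) and -3.0 kcal/mol (the cyclobutyl member): the cyanomethyl member is lower in reaction energy by 1.2 kcal/mol.

For the reaction energy at B3LYP-D3(BJ)/def2-SVP the calculation returns -5.9 kcal/mol for the cyanomethyl member and -4.5 kcal/mol for the cyclobutyl member: a difference of 1.4 kcal/mol, and the cyanomethyl member lies lower.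

The difference, the cyclobutyl member's reaction energy less the cyanomethyl member's, is what a formal exchange would cost or give: the cyclobutyl member's reaction forwards together with the cyanomethyl member's backwards.

The cyanomethyl member's reaction energy shifts by -1.7 kcal/mol between B3LYP/def2-SVP and B3LYP-D3(BJ)/def2-SVP; the cyclobutyl member's shifts by -1.5 kcal/mol; with its sign, the difference is +1.2 kcal/mol before and +1.4 kcal/mol after the change, 0.2 kcal/mol apart.

In this class, where 399 pairs of 336 reactions are counted, this change of level shifts a reaction energy by 1.0 kcal/mol and the difference within a pair by 0.3 kcal/mol, median sizes; in eight pairs out of ten the difference changes by at most 0.7 kcal/mol; for the 312 pairs that can be ranked at B3LYP/def2-SVP, the ranking at B3LYP-D3(BJ)/def2-SVP is the same in 297, reversed in 1 and too close to call in 14; this pair was itself counted.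

On a further pair from this class, carry the difference at B3LYP/def2-SVP over unchanged; eight times out of ten the difference at B3LYP-D3(BJ)/def2-SVP lies within 0.7 kcal/mol of that; the ranking is kept in 297 of 312 ranked pairs; one reaction energy alone shifts by 1.0 kcal/mol in the median, at least double the 0.3 kcal/mol of a difference; the 0.7 kcal/mol reflects how the differences scatter, not how accurate either level is.

Carried over unchanged, this pair's difference would be off by 0.2 kcal/mol, within the 0.7 kcal/mol allowed; the cyanomethyl member stays the lower member, at B3LYP/def2-SVP and at B3LYP-D3(BJ)/def2-SVP.

How often such an estimate holds was counted on some computed cases of the class; for further cases it may hold less often.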